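You asked: when `Cc1ccc(C)o1` and `C/N=C/C1CC1` combine, how do the exo and endo paths compare?

Let us go slowly, and begin with what the drawings tell us. Here is the first partner with its reacting atoms labelled: `C[c:6]1o[c:5](C)[cH:7][cH:8]1`. The two carbons beside the ring oxygen, C5 and C6, each carry a methyl group. C7 and C8 each carry a hydrogen and are bonded to each other. Now the second partner: `C/[N:1]=[CH:9]/C1CC1`. N1 carries a methyl group, C9 carries a cyclopropyl group and a hydrogen, and the two atoms are joined by a double bond. Each end of that double bond will meet a ring carbon bearing a methyl group.

Next, the reaction as drawn: `C[c:6]1o[c:5](C)[cH:7][cH:8]1.C/[N:1]=[CH:9]/C1CC1>>C[C@:6]12O[C@:5](C)([CH:7]=[CH:8]1)[N:1](C)[C@H:9]2C1CC1`. Two bonds form, C6-C9 and C5-N1. C7-C8 rises to a double bond, while C6-C8, C7-C5 and C9-N1 each drop to a single bond. The chain of C5, C7, C8 and C6 is closed by C9 and N1 into a six-membered ring, and the oxygen atom spans C5 and C6 as a bridge.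

So where is the fork? Both paths make the two bonds named above, and they go by different names. At each transition state the reacting atoms form a ring of six atoms, and the names exo and endo refer to the cyclopropyl group. The exo path leads to `C[N:1]1[C@@H:9](C2CC2)[C@:6]2(C)[CH:8]=[CH:7][C@@:5]1(C)O2`, and the endo path leads to `C[N:1]1[C@@H:9](C2CC2)[C@@:6]2(C)[CH:8]=[CH:7][C@:5]1(C)O2`. Both products have one connectivity, and the drawn configuration differs at C5 and C6.

Before any calculation, a forecaster looked at these structures alone. The forecaster reasoned that the comparison would rest on which group would be tolerated better beneath the diene. The forecaster pictured the cyclopropyl group near the methyl group on C6 in the endo path. The forecaster pictured the methyl group of N1 near the methyl group on C5 in the exo path. The forecaster judged that a methyl group would be more forgiving than the broader cyclopropyl ring. The forecaster expected that the exo path would have the lower barrier. The forecaster guessed a size for the gap as well.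

Before the energies, one convention: energies are given in electronic energy at ωB97M-V/def2-TZVP//B3LYP-D3(BJ)/def2-SVP in the gas phase and a barrier is counted from the separated molecules, unless something else is named. The blind forecast that the exo path would have the lower barrier holds: the barrier in electronic energy above the separated molecules at ωB97M-V/def2-TZVP//B3LYP-D3(BJ)/def2-SVP in the gas phase on the endo path, 31.8 kcal/mol, is higher than that on the exo path, 28.1 kcal/mol. On the size of the gap, the blind forecast of 1.5 kcal/mol for the gap by which the exo path would lie below the other, both barriers taken in electronic energy above the separated molecules at ωB97M-V/def2-TZVP//B3LYP-D3(BJ)/def2-SVP in the gas phase, came out 2.2 kcal/mol too small.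

In the calculation, the barrier in electronic energy above the separated molecules at ωB97M-V/def2-TZVP//B3LYP-D3(BJ)/def2-SVP in the gas phase of the exo path lies 3.7 kcal/mol below that of the endo path. The exo path is favoured over the endo path, of the paths computed. A second pair of barriers stands beside these: the barrier in electronic energy above the separated molecules at B3LYP-D3(BJ)/def2-SVP in the gas phase on the exo path, 25.8 kcal/mol, is lower than that on the endo path, 29.8 kcal/mol.

Now let us go to the far end of each path, the products. The reaction energy in electronic energy between the separate, relaxed molecules of the two sides at ωB97M-V/def2-TZVP//B3LYP-D3(BJ)/def2-SVP in the gas phase on the exo path, -4.0 kcal/mol, is lower than that on the endo path, -2.4 kcal/mol.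

What differs between the two transition states? For this part of the answer, bond orders are Wiberg bond orders in the IAO basis and charges are IAO charges, at B3LYP-D3(BJ)/def2-SVP. The transition state is central in both paths. The two paths are about the same in the mean share of their change in bond order that the two forming bonds have made, the charge on C6 and the charge on C9, all at the transition state.

Let us look next at the balance between the two forming bonds. The synchronicity at the exo transition state, 1.00, is larger than that at the endo transition state, 0.83. At the exo transition state, C6-C9 and C5-N1 are about equally far along.

Now for the charges at the two ends of C5-N1. The charge on C5 at the exo transition state, 0.28 e, is more positive than that at the endo transition state, 0.25 e. At the nitrogen end, the charge on N1 at the endo transition state, -0.35 e, is more negative than that at the exo transition state, -0.31 e.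

How does the barrier go with the charge on N1 at the transition state?

In this pair the lower barrier in electronic energy above the separated molecules at ωB97M-V/def2-TZVP//B3LYP-D3(BJ)/def2-SVP in the gas phase goes with the less negative charge on N1 at the transition state.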